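`C/[CH:3]=[N+:9](/C)[O-:1].C/[N:6]=[CH:5]/CC(F)(F)F`

On the nitrone, C3 carries a methyl group and a hydrogen, N9 carries another methyl group and O1, and the drawing places a formal positive charge on N9 and a formal negative charge on O1; on the imine, N6 carries a methyl group, and C5 carries a hydrogen and a methylene group that ends in a trifluoromethyl group: `C/[CH:3]=[N+:9](/C)[O-:1].C/[N:6]=[CH:5]/CC(F)(F)F>>C[C@H:3]1[N:9](C)[O:1][C@H:5](CC(F)(F)F)[N:6]1C`. As drawn, from left to right, this step is a 1,3-dipolar cycloaddition of a nitrone to an imine. C3-N6 forms between the nitrone carbon and the imine nitrogen, and O1-C5 forms between the nitrone oxygen and the imine carbon. C3-N9 drops to a single bond, and N6-C5 drops to a single bond as well. The product is a saturated five-membered ring, read round as C3, N9, O1, C5 and N6, and it carries no formal charge. In that ring C3 stands between the two nitrogens, while C5 stands between the oxygen and N6. Each of these two carbons is drawn as a stereocentre with a defined configuration. A solvent model enters by single points alone, on the geometries optimised in the gas phase; barriers are heights above the separated molecules; the level is B3LYP-D3(BJ)/def2-SVP throughout, and the kind of energy is electronic. The barrier of this step is 14.5 kcal/mol in the gas phase, 16.5 kcal/mol in a conductor-like polarizable continuum model of toluene: the change of medium shifts the barrier by +2.0 kcal/mol. Among the steps counted for the class, 63 in all, eight of ten shifts lie from +1.2 kcal/mol to +2.5 kcal/mol, around a median of +1.9 kcal/mol; this step is one of the counted; it lies within that span. When a further step of the class is taken up, the barrier in the conductor-like model of toluene is estimated as the one in the gas phase plus 1.9 kcal/mol, in most cases within 0.7 kcal/mol, the span's greatest distance from the median; the margin is on the shift alone, not on how true the continuum model is. On the present step 14.5 kcal/mol plus 1.9 kcal/mol comes out at 16.4 kcal/mol; the calculation in the conductor-like model of toluene gives 16.5 kcal/mol, and that leaves 0.1 kcal/mol, inside the margin; the barrier in the gas phase, left as it is, lies 2.0 kcal/mol from the value computed in the conductor-like model of toluene.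

How often such an estimate holds was counted on some computed cases of the class; for further cases it may hold less often.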